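`Oc1ccc([C:9]2=[CH:5][CH2:6][CH2:8]2)cc1`

C6-C8, C6-C5, C9-C8 and C5-C9 are the four bonds you have to keep in view in this reaction: `Oc1ccc([C:9]2=[CH:5][CH2:6][CH2:8]2)cc1>>Oc1ccc([C:9]([CH:5]=[CH2:6])=[CH2:8])cc1`. The step drawn here, read from left to right, is an electrocyclic ring opening of a cyclobutene.

Start on the left, with the reactant `Oc1ccc([C:9]2=[CH:5][CH2:6][CH2:8]2)cc1`. What do you see? You see a ring of four carbons, and going round it you meet C9, C5, C6 and C8, with C8 joined back to C9. The ring's one double bond is C9-C5. The other ring bonds are single, and one of them is C6-C8, which links the two methylene carbons of the ring.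

What sits on these atoms? C6 and C8 each bear two hydrogens and no other group. C5 bears one hydrogen. C9 bears no hydrogen: its substituent is a benzene ring, attached through one ring carbon, and that benzene ring carries a hydroxyl group at the para position, directly across from the point of attachment. None of the atoms of that benzene ring or its hydroxyl group is labelled as reacting, and as drawn they stand unchanged on both sides.

Now, what has to happen to the four bonds? C6-C8 breaks, and it is the one bond that breaks; no bond forms between atoms that were apart. C6-C5 rises to a double bond, C9-C8 rises to a double bond, and C5-C9 drops to a single bond.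

And what is new on the right, in `[CH2:6]=[CH:5][C:9](=[CH2:8])c1ccc(O)cc1`? The ring is gone, and you have an open diene in which C6 and C8 are methylene ends.

On geometries from B3LYP-D3(BJ)/def2-SVP throughout: electronic energies in the gas phase, with barriers from the reactant at its lowest located minimum. The barrier of this step: 36.3 kcal/mol at B3LYP/def2-SVP; 35.5 kcal/mol at B3LYP-D3(BJ)/def2-SVP; the move, -0.8 kcal/mol. The 208 steps of its class computed alike show -0.7 kcal/mol in the median for that change, eight of ten between -1.0 kcal/mol and +0.1 kcal/mol: this step lies inside that span. What to allow for on a next step of this class computed alike: 0.8 kcal/mol around the barrier at B3LYP/def2-SVP with the class's median added, as in eight of ten or more of these steps. For this step too the sum came within the allowance: 35.6 kcal/mol, 0.1 kcal/mol from its barrier at B3LYP-D3(BJ)/def2-SVP.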